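`C/[N:5]=[CH:8]/O.C[CH2:9][CH2:3][NH2:4]`

The bonds of this step change in a ring of six reacting atoms at the saddle point, C9, C8, N5, H4, N4 and C3, and the reaction as drawn is `C/[N:5]=[CH:8]/O.C[CH2:9][CH2:3][NH2:4]>>[NH:4]=[CH2:3].C[NH:5][CH:8](O)[CH2:9]C`. A carbon-carbon bond forms, a hydrogen-nitrogen bond forms, a carbon-carbon bond breaks, a hydrogen-nitrogen bond breaks, a carbon-nitrogen single bond becomes a double bond and a carbon-nitrogen double bond becomes a single bond: this pattern the step shares with the other members of its class, steps that start from two molecules, all from a public data set, all recomputed at one level. In the steps of one class the same bonds change and the same ones share an atom; the members have at most 10 non-hydrogen atoms. The molecule `C/[N:5]=[CH:8]/O` holds a double bond between C8 and N5. Its N5 bears a methyl group besides C8, and its C8 bears a hydroxyl group and one hydrogen. The other molecule, `C[CH2:9][CH2:3][NH2:4]`, is propylamine, a chain of three carbons. Its C3 is a methylene carbon bearing the amino nitrogen N4, its C9 is the neighbouring methylene carbon bearing the terminal methyl group, and H4 is one of the two hydrogens on N4. C3-C9 breaks, and C9-C8 forms. N4-H4 breaks, and H4-N5 forms. C3-N4 rises to a double bond, and C8-N5 drops to a single bond. One product is `[CH2:3]=[NH:4]`, methanimine, with two hydrogens on C3 and one on N4. In the other product, `C[CH2:9][CH:8](O)[NH:5]C`, C8 now bears the ethyl group built on C9 along with its hydroxyl group, its hydrogen and N5, and N5 now bears the former H4. Measured from the separated molecules, the two barriers share one level, B3LYP-D3(BJ)/def2-SVP in the gas phase, which also gave geometries and harmonic frequencies; in this class two molecules meet at the saddle point. To the electronic barrier is added the change in zero-point energy, the energy that a molecule's vibrations keep even at absolute zero. -2.4 kcal/mol: that is the correction of this step, whose barrier is 71.5 kcal/mol in electronic energy and 69.1 kcal/mol with zero-point energy. Over 91 counted steps of the class: a median correction of -1.6 kcal/mol, -3.0 kcal/mol to -0.1 kcal/mol for four in five; this step's correction lies inside that range. With only the electronic barrier of a further step in hand: take off 1.6 kcal/mol, keep 1.5 kcal/mol as margin; at least four of five counted steps lay inside. Tried on this step: 71.5 kcal/mol with 1.6 kcal/mol taken off comes to 69.9 kcal/mol; the calculation gives 69.1 kcal/mol: 0.8 kcal/mol off, inside the margin. B3LYP-D3(BJ)/def2-SVP puts this step's electronic barrier too low: on the same geometries ωB97M-V/def2-TZVP gives 82.4 kcal/mol.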